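Two bonds have to be made and two have to be broken in `C=[CH:6]C.[H]/N=[C:9](/C)[N:4](N)N>>[H]/N=[CH:9]/C.C=[C:6](C)[N:4](N)N`. C9-H6 forms and N4-C6 forms; C6-H6 breaks and N4-C9 breaks.

Take the left side. C6 is the middle carbon of `C=[CH:6]C`: it carries H6, a methyl group and, by its double bond, a methylene end. C9 stands in `[H]/N=[C:9](/C)[N:4](N)N`: it carries a methyl group, N4, and a double bond to a nitrogen with one hydrogen. N4 in turn carries two amino groups. On the right side, the former H6 stands on C9 in `[H]/N=[CH:9]/C`, and N4 with its two amino groups stands on C6 in `C=[C:6](C)[N:4](N)N`. Each of the two carbons keeps its methyl group and its double bond. So H6 and N4 trade places between C6 and C9, and two molecules give two molecules. None of the four drawn species holds a ring or a formal charge. At the transition state, the reacting atoms C6, H6, C9 and N4 form a ring of four atoms.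

For the energies along the way, barriers are counted from the complex of the two partners; unless something else is named they are given in electronic energy, in the gas phase, at B3LYP-D3(BJ)/def2-SVP. For the bonds, by bond order is meant the Wiberg bond order in the IAO basis.

The atoms to look at are N4 and C6, and then C9 and H6. 2% into the stretch of the path in which the bonds change, the electronic energy at B3LYP-D3(BJ)/def2-SVP in the gas phase stands at 27.8 kcal/mol above the complex of the two partners; C9-H6 is 2.20 Å long (bond order 0.01), N4-C6 is 2.13 Å long (0.14), C6-H6 is 1.09 Å long (0.93), N4-C9 is 1.44 Å long (1.00).

Where does the transition state lie on the way from one side to the other? The transition state lies at 55% of the stretch of the path in which the bonds change. Judged by how far the bond changes have come at the transition state, 48% on average (under 40% early, over 60% late), the transition state is central; the per cent of the stretch says where it lies on the way, which is another measure.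

How high is that saddle point? The calculation gives a barrier of 93.6 kcal/mol in electronic energy above the complex of the two partners at B3LYP-D3(BJ)/def2-SVP in the gas phase. Alongside it stands a barrier of 97.8 kcal/mol in electronic energy above the complex of the two partners at ωB97M-V/def2-TZVP//B3LYP-D3(BJ)/def2-SVP in the gas phase.

Which of the two new bonds has come further at that saddle point, and how does N4-C6 stand against C6-H6? At the transition state, C9-H6 is less advanced than N4-C6, and at the transition state, N4-C6 is further along than C6-H6.

Do the bonds change together or one after the other? Along the path N4-C6 changes before C9-H6, and along the path C6-H6 lags behind N4-C6. Along the path C6-H6 and C9-H6 change together. Bond by bond, N4-C6 reaches half of its change at 34% of the stretch of the path in which the bonds change, C6-H6 reaches half of its change at 56% of that stretch and C9-H6 reaches half of its change at 59% of that stretch. The path runs in one stage.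

The bonds to look at now are N4-C9, which breaks, and C9-H6, which forms. 97% into the stretch of the path in which the bonds change, the electronic energy at B3LYP-D3(BJ)/def2-SVP in the gas phase stands at 31.5 kcal/mol above the complex of the two partners; C9-H6 is 1.11 Å long (bond order 0.91), N4-C6 is 1.42 Å long (1.03), C6-H6 is 2.19 Å long (0.01), N4-C9 is 2.09 Å long (0.18). The point at 97% of that stretch is not the path's end: its energy stands 24.1 kcal/mol above the minimum at the product end of the path. Computed for the whole step is a 7.4 kcal/mol reaction energy in electronic energy between the minima at the two ends of the path at B3LYP-D3(BJ)/def2-SVP in the gas phase.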